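`[N-:3]=[N+:5]=[O:2].CC(=O)[C:8]1=[CH:1]CCCC1>>CC(=O)[C@:8]12CCCC[C@H:1]1[N:3]=[N:5][O:2]2`

`[N-:3]=[N+:5]=[O:2].CO[C:8]1=[CH:1]CCCC1>>CO[C@:8]12CCCC[C@H:1]1[N:3]=[N:5][O:2]2`

Read from left to right, both reactions drawn here are of one class: each is a 1,3-dipolar cycloaddition of nitrous oxide to an alkene.

The single change between the two structures is the group on C8: an acetyl group in the acetyl member, a methoxy group in the methoxy member. C8 is one of the two alkene carbons that react, so the changed group sits directly on an atom that gains a bond. The acetyl member joins C8 to the carbonyl carbon of its group, and the methoxy member joins C8 to the oxygen of its group. In each member the alkene is a six-membered carbon ring whose double bond links C8 to C1, and C1 carries one hydrogen. The other reactant, the same in both, is nitrous oxide, a chain of three atoms, N3, N5 and O2, with a formal positive charge on N5 and a formal negative charge on N3. In both reactions two bonds form, O2-C8 and N3-C1, and no bond breaks. C8-C1 drops to a single bond, and O2-N5 drops to a single bond. Each product has a new five-membered ring of C8, O2, N5, N3 and C1, fused to the carbon ring at C8-C1, with a double bond between N3 and N5.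

Which barrier is the lower is said only for gaps over 1.0 kcal/mol; the numbers compared are barriers at B3LYP-D3(BJ)/def2-SVP in the gas phase; the two barriers have the same kind of zero: the separated molecules; each structure is optimised at B3LYP-D3(BJ)/def2-SVP, and the harmonic frequencies are computed on it at the same level; for the free energies every molecule counts as an ideal gas at 1 atm and 298.15 K; two freely moving molecules have become one body at the saddle point, which trades translation and rotation for vibration, and the free energy counts this trade where the electronic energy does not.

The acetyl member comes to a barrier of 25.2 kcal/mol in electronic energy, the methoxy member to one of 22.9 kcal/mol: the two lie 2.3 kcal/mol apart, and the methoxy member has the lower barrier.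

The barriers in free energy are 37.2 kcal/mol for the acetyl member and 34.7 kcal/mol for the methoxy member: the methoxy member has the lower barrier, by 2.5 kcal/mol.

The acetyl member's barrier moves by +12.0 kcal/mol from electronic energy to free energy, the methoxy member's by +11.8 kcal/mol; the gap, the methoxy member's barrier less the acetyl member's, goes from -2.3 kcal/mol to -2.5 kcal/mol: a move of 0.2 kcal/mol.

Among 214 counted pairs that 201 reactions of the class form, 12.1 kcal/mol is the median size of a barrier's move and 0.3 kcal/mol that of a gap's; eight of ten gaps move by 0.7 kcal/mol or less; where the gap is called in electronic energy, in 120 pairs, the order holds in free energy in 103, turns in none and is too close to call in 17; the count takes in this pair too.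

With a further pair of the class in view, the estimate of the gap in free energy is the gap in electronic energy, to within 0.7 kcal/mol in eight cases of ten; a single barrier is another matter: its median move, 12.1 kcal/mol, is at least twice the gap's, 0.3 kcal/mol; what is counted is what the change of the kind of energy does to a pair's gap, not the error of the harmonic treatment.

With 0.2 kcal/mol, the move of this pair's gap lies within the allowance of 0.7 kcal/mol; the order of the two holds, with the methoxy member the lower in electronic energy as in free energy.

How often such an estimate holds was counted on some computed cases of the class; for further cases it may hold less often.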